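The forecaster's first thought on seeing the structures was that a ring of four reacting atoms should be a costly arrangement. I retell that reasoning here, then I check each item.

I lay out the step for myself. The reactant is `N[NH:1][CH2:4][NH:5][OH:3]`. The product is `N[NH:1][NH:5][CH2:4][OH:3]`. The whole change reads `N[NH:1][CH2:4][NH:5][OH:3]>>N[NH:1][NH:5][CH2:4][OH:3]`. In the reactant the methylene carbon C4 sits between N1 and N5, and N5 carries the hydroxyl oxygen O3. In the product N1 is bonded to N5, N5 to C4, and C4 carries O3. That fixes the list of bonds. C4-N1 breaks. N5-O3 breaks. C4-O3 forms. N1-N5 forms. The four reacting atoms N1, C4, N5 and O3 form a ring of four atoms at the transition state. I commit to that bookkeeping and move on.

Now the forecast. The forecaster reasoned that four electrons shifting in single bonds around such a ring should cost a great deal of energy. It thought that the lone pairs on the nitrogens and on the oxygen could donate into the breaking bonds, so the barrier should be softened somewhat. On the energy balance the forecaster reasoned that the bonds given up and the bonds made should roughly cancel. It expected the two sides to lie near each other in energy, so the transition state should be central. The forecaster pictured both breaking bonds stretched there. It judged the nitrogen-oxygen bond to be the weakest and the most polarisable of the four. It therefore expected that bond to be stretched more, relative to its normal length, than the carbon-nitrogen bond.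

That is all of the reasoning I need. I turn to the calculation.

Bond orders (Wiberg, IAO basis) and IAO charges are ours, at B3LYP-D3(BJ)/def2-SVP on the geometries of the RGD1 data set. The saddle point and the energies are that set's own: electronic energies at B3LYP-D3/TZVP in the gas phase, each side as the set optimised it. The set assigned the saddle point to this reaction with a trained classifier, and it reports no path followed from it at a DFT level. In the set the step runs the other way round, from the side told here as the product; the barrier at the set's level is counted from the set's own energies of the saddle point and of the side told here as the reactant.

I take the geometry of the ring before anything else. The carbon-nitrogen bond that breaks comes up in the optimised saddle point with C4-N1 at 1.71 Å at the transition state. On that distance, the forecast of 1.95 Å for C4-N1 was 0.24 Å too long. I note the direction and go to the other breaking bond. The same structure has N5-O3 at 2.16 Å. The forecast of 1.85 Å for N5-O3 was 0.31 Å too short.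

The two forming contacts complete the ring. I find C4-O3 at 2.06 Å and N1-N5 at 1.81 Å.

Lengths are one view of the ring. Bond orders are the other. For the breaking pair, the bond order of C4-N1 at the transition state, 0.59, is larger than that of N5-O3, 0.29. For the forming pair, the bond order of N1-N5 at the transition state, 0.57, is larger than that of C4-O3, 0.27.

How far has each bond come? I go through the shares one at a time. Among the breaking bonds, C4-N1 has made 42% of its change in bond order at the transition state, and N5-O3 has made 75% of its change in bond order. Among the forming bonds, C4-O3 has made 26% of its change in bond order, and N1-N5 has made 54% of its change in bond order. Setting the oxygen's two bonds side by side, N5-O3 is further along than C4-O3 at the transition state. Over the whole ring, the four forming and breaking bonds have made 49% of their change in bond order on average at the transition state. As to where the saddle point stands between the two sides, the blind forecast that the transition state would be central holds: the transition state is central.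

The energies remain. I take the balance of the two sides, then the way back, then the climb itself. The step comes with a reaction energy that comes to -14.0 kcal/mol. At this level the step is more downhill than the near balance that the forecaster expected. The back reaction faces a reverse barrier of 88.3 kcal/mol above the product. In the forward direction the calculation gives a 74.3 kcal/mol barrier above the reactant. Against that height, the blind forecast of 50.0 kcal/mol for the barrier was 24.3 kcal/mol too low.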